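At the reactant end of the path every bond is still as drawn, and the reaction to read is `C[C:7]1=[C:3](F)[CH2:2][N:8]=[N:4][CH2:1]1>>C[C:7]([C:3](F)=[CH2:2])=[CH2:1].[N:8]#[N:4]`. The step drawn here, read from left to right, is a retro-Diels-Alder loss of dinitrogen from a 3,6-dihydropyridazine to a diene. I start with the reactant, `C[C:7]1=[C:3](F)[CH2:2][N:8]=[N:4][CH2:1]1`, and walk round its six-membered ring with a pencil. C1 is a methylene carbon with two hydrogens, joined to N4 and to C7. N4 is double-bonded to N8, and neither nitrogen carries any group: each has one ring carbon and its nitrogen partner. N8 is joined to C2, the second methylene carbon, which also has two hydrogens. C2 is joined to C3, and C3 carries the fluorine. C3 is double-bonded to C7, and C7 carries the methyl group and is bonded to C1, which brings us back round. Those are the two substituents on the ring, and both stand on the alkene carbons: the fluorine on C3, next to C2, and the methyl group on C7, next to C1. The two sides of the ring therefore differ: C2 has the fluorine-bearing carbon as its neighbour, and C1 has the methyl-bearing carbon.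

Now count what has to change to reach the products. Two bonds break, C2-N8 and C1-N4, and these are the two links between the nitrogens and the carbons. N4 and N8 leave as dinitrogen, `[N:8]#[N:4]`, and N4-N8 rises to a triple bond. On the carbon side, C2-C3 rises to a double bond, C7-C1 rises to a double bond, and C3-C7 drops to a single bond. The four carbons C2, C3, C7 and C1 stay joined in a row and come out as the diene `[CH2:1]=[C:7](C)[C:3](=[CH2:2])F`, with a methylene end at C2 and another at C1. The bond to fluorine and the bond to the methyl carbon stay as drawn on both sides. Every pair of atoms whose bond changes is already bonded in the reactant, so nothing new is joined: one molecule goes in and two come out. How far have C2-N8 and C1-N4 come at the saddle point?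

Energies are electronic, at B3LYP-D3(BJ)/def2-SVP in the gas phase, counted from the minimum at the reactant end of the path; how far a bond has come means the share made of its change in Wiberg bond order between the path's two ends. 10.7 kcal/mol is the barrier, -32.8 kcal/mol the reaction energy. The saddle point has C2-N8 at 1.88 Å (bond order 0.57) and C1-N4 at 1.80 Å (bond order 0.61). The 274 steps of its class, computed alike, have a median of 38% for how far the two breaking bonds have come at the saddle point, and eight of ten lie between 35% and 41%; here it is 39% on the mean: this step lies inside that span. Cut in two at their median reaction energy, -31.5 kcal/mol, these steps stand so: the more downhill half has its saddle points at a median of 38%, the other half at 39%: within a point of each other: in this class the two halves do not part; this step is of the more downhill half. Its class beside two others computed alike, in the order of their median reaction energies; each gives that median and the median of how far the bonds have come at the saddle points: this step's own class, 274 steps: -31.5 kcal/mol, 38%; 37 steps of the kind a transfer of two hydrogens from formic acid to an imine, drawn as one step: -17.3 kcal/mol, 50%; 67 steps of the kind a [1,7]-sigmatropic hydrogen shift: -3.7 kcal/mol, 49%. Within 3 points of the median of this step's class: there lie eight of ten or more of its steps, and so much a next step of the class has to allow for. This step's reaction energy is better taken from ωB97M-V/def2-TZVP, which on the same geometries gives -37.8 kcal/mol. At ωB97M-V/def2-TZVP the median reaction energy for this step's class would be about -36 kcal/mol in place of -31.5 kcal/mol.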